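Which bonds have to be made and broken on the way from this open chain to the fused rings, and how high is the barrier: `c1coc([C:6](COC/[CH:3]=[CH:7]/[CH:5]=[CH2:1])=[CH2:9])c1>>c1coc([C@:6]23COC[C@@H:3]2[CH:7]=[CH:5][CH2:1][CH2:9]3)c1`?

As drawn, from left to right, this step is an intramolecular Diels-Alder reaction.

Two new bonds have to be made, C1-C9 and C3-C6, and none breaks outright. The remaining changes are changes of bond order: C1-C5 drops to a single bond, C7-C3 drops to a single bond, and C9-C6 drops to a single bond, while C5-C7 rises to a double bond.

Now look at where these atoms sit in the reactant. It is one molecule, and both reacting parts belong to it. The four carbons C1, C5, C7 and C3 make up the diene: C1 is a methylene end, doubly bonded to C5; C5 is singly bonded to C7; and C7 is doubly bonded to C3. C5 and C7 each bear one hydrogen. C3 bears one hydrogen and the tether, which runs through a methylene, an ether oxygen and a second methylene to C6. C6 bears no hydrogen. Its substituents are that tether and a furan ring, attached through a carbon next to the furan oxygen, and it is doubly bonded to C9, a second methylene end. The new bond C1-C9 therefore joins the two methylene ends, and the new bond C3-C6 joins the two carbons that carry the tether.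

The product has two new rings, which share C3-C6. C1, C5, C7, C3, C6 and C9 form a six-membered ring of carbon atoms, with C5-C7 as its double bond. C3, C6, the two tether methylenes and the oxygen form a five-membered ring. C1 and C9 are now ring methylenes, C3 bears one hydrogen, and C6 is a quaternary carbon that bears the furan ring.

B3LYP-D3(BJ)/def2-SVP for energies, geometries and harmonic frequencies alike, an ideal gas at 298.15 K and 1 atm; in this class one molecule passes through the saddle point, and barriers count from the reactant at its lowest located minimum.

The Gibbs free energy of activation is the electronic barrier plus the changes in zero-point energy and thermal enthalpy, plus the entropy term, which is minus the temperature times the change in entropy.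

This reaction's barrier: 21.7 kcal/mol in electronic energy, 25.5 kcal/mol in free energy; the correction is +3.8 kcal/mol.

One molecule keeps its translation and nearly all its rotation: the entropy term alone comes to +4.6 kcal/mol.

In the 338 reactions counted for this class the median correction is +4.1 kcal/mol, four in five from +2.8 kcal/mol to +5.1 kcal/mol; here it lies inside that range.

What to try on a further reaction of the class: add 4.1 kcal/mol, allow a margin of 1.3 kcal/mol; at least four cases in five stayed inside that.

21.7 kcal/mol plus 4.1 kcal/mol makes 25.8 kcal/mol; computed: 25.5 kcal/mol; the gap, 0.3 kcal/mol, lies inside the margin.

How often such an estimate holds was counted on some computed cases of the class; for further cases it may hold less often.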